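Which bonds have to be broken and made, and between which labelled atoms, in `C[Si](C)(C)[C:2]1=[CH:9][C@H:7](C)[C:3](=[O:6])[CH2:5]1>>C[Si](C)(C)[C:2](/[CH:9]=[CH:7]\C)=[CH2:5].[C-:3]#[O+:6]`?

The step drawn here, read from left to right, is a cheletropic loss of carbon monoxide from a cyclic ketone to a diene.

C7-C3 and C5-C3 break, and C3 leaves with O6 as carbon monoxide. C7-C9 rises to a double bond, C2-C5 rises to a double bond, and C9-C2 drops to a single bond. C3-O6 is double in the ketone and triple in carbon monoxide, where C3 bears the formal negative charge and O6 the formal positive one.

What does the ketone look like? Its five-membered ring runs through C2, C9, C7, C3 and C5, with the carbonyl group at C3 and a double bond between C2 and C9.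

What sits at the reacting atoms? C2 carries the trimethylsilyl group. C7 carries a methyl group and one hydrogen, C9 one hydrogen, and C5 two.

What does the diene look like? In `[CH2:5]=[C:2](/[CH:9]=[CH:7]\C)[Si](C)(C)C`, an open chain, C5 is the methylene end. C2 and the methyl group stand cis across C7-C9 as drawn. C7 is a stereocentre in the ketone and an alkene carbon in the diene.

A barrier is counted from the reactant at its lowest located minimum; the barriers told here are electronic energies, all at B3LYP-D3(BJ)/def2-SVP; the structures are the gas-phase ones throughout, and a solvent model is laid on them in single-point calculations.

For this step the calculation gives a barrier of 56.8 kcal/mol in the gas phase and of 58.8 kcal/mol in a conductor-like polarizable continuum model of acetonitrile; that makes a shift of +2.0 kcal/mol.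

Looking at all 453 counted steps of this class, the shifts centre on a median of +1.9 kcal/mol, with eight of ten inside +1.0 kcal/mol to +2.4 kcal/mol; this step is one of the counted; it lies within that span.

As for a further step of this class, the class's rule gives that step's barrier in the conductor-like model of acetonitrile as the one in the gas phase plus 1.9 kcal/mol; the margin that goes with the estimate is 0.9 kcal/mol, the farthest that the span runs from its median; the margin tells how well the one medium's barrier can stand in for the other's, nothing on the continuum model's accuracy.

On the present step 56.8 kcal/mol plus 1.9 kcal/mol comes out at 58.7 kcal/mol, and the calculation in the conductor-like model of acetonitrile has 58.8 kcal/mol, a distance of 0.1 kcal/mol, inside the margin; the barrier in the gas phase, left as it is, lies 2.0 kcal/mol from the value computed in the conductor-like model of acetonitrile.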